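`C[C:8](C)=[CH:3][N:5]=[C:1]=N`

Nothing about this closure is taken on trust here, so begin with what the drawing alone settles. Four atoms make up the ring in which the bonds change: C8, C3, N5 and C1. In the open chain `C[C:8](C)=[CH:3][N:5]=[C:1]=N` they stand in a row. C8 carries two methyl groups and is drawn with a double bond to C3. C3 bears one hydrogen and is tied to N5. N5 is drawn with a double bond to C1, and C1 holds a further double bond to the terminal nitrogen, which stays outside the ring. In `[H]/N=[C:1]1/[N:5]=[CH:3][C:8]1(C)C` the two ends of the row are joined, so a four-membered ring has closed.

What has to happen for that? C8-C1 forms. C8-C3 drops to a single bond. C3-N5 rises to a double bond. N5-C1 drops to a single bond. The terminal nitrogen keeps its hydrogen and its double bond to C1.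

The drawing stops there, and the open questions begin. How high is the top of the path? Where on the path does it lie? How long is C8-C1 at that place, and how much of a bond is it? Do the four changes come in one go or in portions?

Before any number can be weighed, its conventions must be known: the level is B3LYP-D3(BJ)/def2-SVP in the gas phase and the energies are given in electronic energy, unless something else is named; a barrier is counted from the minimum at the reactant end of the path. A bond order also needs a definition, and the bond orders are of Wiberg's kind, in the IAO basis.

Take the sequence of the changes as the opening matter. The calculation finds that along the path the bonds change in one stage.

Now the location of the top. According to the calculation, the transition state lies at 40% of the stretch of the path in which the bonds change. What is there to look at in the molecule at that place? The gap between the two ends of the row, C8 and C1, is the thing to watch, and the calculation finds that at 40% of the stretch of the path in which the bonds change the electronic energy at B3LYP-D3(BJ)/def2-SVP in the gas phase is 47.4 kcal/mol above the minimum at the reactant end of the path, with C8-C1 at 2.06 Å (bond order 0.45). How does such a place on the path rate? Judged by how far the bond changes have come, the transition state is central.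

A sceptic asks next whether the height depends on the method. For the path itself the calculation gives a barrier of 47.4 kcal/mol in electronic energy above the minimum at the reactant end of the path at B3LYP-D3(BJ)/def2-SVP in the gas phase. On the same geometries the second method gives a barrier of 43.3 kcal/mol in electronic energy above the minimum at the reactant end of the path at ωB97M-V/def2-TZVP//B3LYP-D3(BJ)/def2-SVP in the gas phase.

Beyond the top, the same gap remains the thing to watch, along with the energy that goes with it. How do both stand on the product side of the stretch? The calculation finds that at 75% of the stretch of the path in which the bonds change the electronic energy at B3LYP-D3(BJ)/def2-SVP in the gas phase is 36.3 kcal/mol above the minimum at the reactant end of the path, with C8-C1 at 1.80 Å (bond order 0.78).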